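`C[C:7]1=[C:2](C(F)F)[C:9](=[O:10])[C:4](=[O:1])[N:6]1C`

What has to be broken and made among N6-C4, C4-C9, N6-C7, C2-C7, C9-C2 and C4-O1 in `C[C:7]1=[C:2](C(F)F)[C:9](=[O:10])[C:4](=[O:1])[N:6]1C>>C/[C:7]([C:2](C(F)F)=[C:9]=[O:10])=[N:6]\C.[C-:4]#[O+:1]`?

As drawn, from left to right, this step is a loss of carbon monoxide from a pyrrole-2,3-dione to an imidoylketene.

What is the starting molecule? It is a five-membered ring of N6, C7, C2, C9 and C4. N6 bears a methyl group, C7 bears a methyl group, and C7 and C2 share the one carbon-carbon double bond of the ring. C2 bears the difluoromethyl group. C9 and C4 are neighbouring carbonyl carbons: C9 carries O10, and C4 carries O1 and is joined to N6.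

Which bonds are lost outright? Two of them: N6-C4 breaks and C4-C9 breaks. Both belong to C4, the ring atom between N6 and C9. Cutting the ring at its two bonds to C4 leaves C4 bonded to O1 alone.

Which bonds form between atoms that were apart? None does: every other change lies along a bond already drawn.

Which bonds change their order? N6-C7 rises to a double bond. C2-C7 drops to a single bond. C9-C2 rises to a double bond. C4-O1 is a double bond in the ring and a triple bond in `[C-:4]#[O+:1]`, with a formal negative charge on C4 and a formal positive charge on O1. C9-O10 is drawn as a double bond on both sides.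

What is new in the open chain? `C/[N:6]=[C:7](\C)[C:2](=[C:9]=[O:10])C(F)F` holds an imine at N6 and C7, and a ketene at C2, C9 and O10, where C9 bears two double bonds and no substituent. The methyl groups on N6 and C7 and the difluoromethyl group on C2 stay where they were.

On geometries from B3LYP-D3(BJ)/def2-SVP throughout: electronic energies in the gas phase, with barriers from the reactant at its lowest located minimum. This step's barrier reads 49.3 kcal/mol at B3LYP-D3(BJ)/def2-SVP and 44.5 kcal/mol at B3LYP-D3(BJ)/def2-TZVP, a move by -4.8 kcal/mol. Its class, 176 steps computed alike, has a median of -5.0 kcal/mol for that change, with eight of ten from -5.6 kcal/mol to -4.4 kcal/mol: this step lies inside that span. The barrier at B3LYP-D3(BJ)/def2-SVP with the class's median added came within 0.6 kcal/mol of the barrier at B3LYP-D3(BJ)/def2-TZVP in eight of ten or more of these steps: allow for as much on a next step of the class. On this step itself 49.3 kcal/mol with the median added gives 44.3 kcal/mol, 0.2 kcal/mol from the 44.5 kcal/mol at B3LYP-D3(BJ)/def2-TZVP: within that allowance; without the median added the miss is 4.8 kcal/mol; this step is itself among the 176 steps counted.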